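On seeing the structures, the forecaster thought of a carbene inserting into a carbon-hydrogen bond. The forecaster reasoned that the carbon drawn with a negative charge next to a positively charged nitrogen should behave as a singlet aminocarbene. It reasoned that the nitrogen lone pair would feed the empty orbital on that carbon, and that the cyano group on nitrogen would draw part of this donation away. The carbon was therefore expected to keep some appetite for electrons while being tamer than a bare carbene.

Which molecule is which? For the naming used below, partner A is `[H]/[C-:8]=[NH+:9]/C#N`, which bears C8 and N9, and partner B is `O[CH2:3]O`, which bears C3 and H3. As drawn, C8-H3 forms, C3-C8 forms and C3-H3 breaks, and the product is `N#CNCC(O)O`.

What did the forecaster make of the other molecule? The forecaster argued that the two hydroxyl groups on the central carbon should make its bond to hydrogen hydridic and weak. It pictured the hydrogen moving toward the vacant orbital of the carbene carbon, and it expected the filled lone pair of that carbon to reach for the carbon being left. The forecaster thought that the hydrogen transfer would run ahead of the joining of the two carbons.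

How high a barrier would follow from this? The forecaster reasoned that the stabilisation by nitrogen should make the empty orbital costly to engage, and that this stabilisation would be given up as the carbon becomes tetrahedral. Against that, it judged that the doubly oxygen-substituted carbon should be an unusually good donor of hydride. From these two considerations the forecaster guessed a barrier of middling height.

What geometry was expected? The hydrogen should sit roughly midway between the two carbons, and the forecaster thought that the carbon-carbon distance would still be long, since that bond was expected to trail. With a middling barrier and a large release of energy, the forecaster concluded that the transition state would be central.

Now the calculation, beginning with the geometry of the saddle point. For the new bond to hydrogen, the optimised structure has a C8-H3 distance of 1.22 Å at the transition state, against a C8-H3 distance of 1.10 Å at the product end of the path. The blind forecast of 1.35 Å for C8-H3 at the transition state came out 0.13 Å too long, which counts as a hit.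

Where do the two carbons stand? The saddle point shows a C3-C8 distance of 2.45 Å, and the path ends with a C3-C8 distance of 1.53 Å at the product end of the path. On this distance, the blind forecast of 2.25 Å for C3-C8 at the transition state came out 0.20 Å too short.

What of the bond that is given up? It starts from a C3-H3 distance of 1.10 Å at the reactant end of the path and reaches a C3-H3 distance of 1.43 Å at the transition state. The saddle point carries a single imaginary frequency of 849i cm-1, and within that mode C3-H3 makes up 77% of the stretching of the three forming and breaking bonds in the imaginary mode.

How far has each bond changed? A convention is needed here: by bond order is meant the Wiberg bond order in the IAO basis, by charge the IAO charge, at B3LYP-D3(BJ)/def2-SVP. By this count C8-H3 has covered 65% of the way to its product bond order at the transition state, while C3-C8 has covered 40% of the way to its product bond order. For the breaking bond, C3-H3 has covered 65% of the way to its product bond order. Across all of them, the three forming and breaking bonds have made 57% of their change in bond order on average. As to where the saddle point lies between the two ends, the blind forecast that the transition state would be central holds: the transition state is central.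

What does reaching this geometry cost each molecule? For the energies, what follows is electronic energy at ωB97M-V/def2-TZVP on geometries from B3LYP-D3(BJ)/def2-SVP in the gas phase wherever nothing else is named, with each barrier counted from the separated molecules. In the split of the barrier into its parts, the 4.1 kcal/mol of electronic energy to distort partner A, the 24.3 kcal/mol of electronic energy to distort partner B and the electronic interaction energy of -24.5 kcal/mol between them add up to the barrier of 3.9 kcal/mol in electronic energy above the separated molecules at B3LYP-D3(BJ)/def2-SVP in the gas phase.

How high is the barrier at the other levels? One of them yields a barrier of 14.0 kcal/mol in electronic energy above the separated molecules at M06-2X/def2-TZVP//B3LYP-D3(BJ)/def2-SVP in the gas phase. The reference level of this text yields a barrier of 15.5 kcal/mol in electronic energy above the separated molecules at ωB97M-V/def2-TZVP//B3LYP-D3(BJ)/def2-SVP in the gas phase. The blind forecast of 24.0 kcal/mol for the barrier in electronic energy above the separated molecules at ωB97M-V/def2-TZVP//B3LYP-D3(BJ)/def2-SVP in the gas phase came out 8.5 kcal/mol too high.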